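`CC(C)C[C:8]1=[CH:9][CH2:2][N:6]=[N:3][C@H:4]1C>>CC(C)C/[C:8]([CH:9]=[CH2:2])=[CH:4]\C.[N:6]#[N:3]`

`CC(C)[C:8]1=[CH:9][CH2:2][N:6]=[N:3][C@@H:4]1C>>CC(C)/[C:8]([CH:9]=[CH2:2])=[CH:4]\C.[N:6]#[N:3]`

The pair shown is made of two reactions of a single class: each time, from left to right as drawn, a retro-Diels-Alder loss of dinitrogen from a 3,6-dihydropyridazine to a diene.

The group on C8 is what changes from one member to the other: an isobutyl group in the isobutyl member, an isopropyl group in the isopropyl member. The left-hand side of each reaction is one molecule with a six-membered ring. Its ring atoms run C8, C9, C2, N6, N3, C4, with double bonds between C8 and C9 and between N3 and N6, and a methyl group on C4. The right-hand side holds two molecules: an open-chain diene with the carbon sequence C2, C9, C8, C4, and dinitrogen, made of N3 and N6. C2-N6 and C4-N3 are gone, and the ring is open. C2-C9 rises to a double bond, C8-C4 rises to a double bond, N3-N6 rises to a triple bond, and C9-C8 drops to a single bond. The varied group sits on C8 on both sides, an atom whose bonds to C4 and C9 change. In the isopropyl member the branching carbon of the group is bonded directly to C8; in the isobutyl member a methylene unit stands between that carbon and C8. C8 is bonded to C4, which loses N3, while C2, which loses N6, lies two bonds from C8.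

Reactants and products keep the structures optimised at B3LYP-D3(BJ)/def2-SVP, where their harmonic frequencies are computed as well; both reaction energies are defined alike: the difference between the separate, relaxed molecules of the two sides, with the left-hand side subtracted; the reaction energies compared come from the single level B3LYP-D3(BJ)/def2-SVP, for the gas phase; lower means more negative or less positive, and a lower member is named only where the two differ by more than 1.0 kcal/mol; free energy is meant at 298.15 K, with each molecule as an ideal gas at 1 atm; where one molecule becomes two, vibration is traded for the free motion of a further molecule, and the entropy so gained puts the reaction energy in free energy below the electronic one.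

In electronic energy the reaction energy of the isobutyl member is -31.1 kcal/mol and that of the isopropyl member -28.1 kcal/mol; the difference comes to 3.0 kcal/mol, and the lower value belongs to the isobutyl member.

In free energy, -45.8 kcal/mol is computed as the reaction energy of the isobutyl member, -43.5 kcal/mol as that of the isopropyl member: the isobutyl member is lower in reaction energy by 2.3 kcal/mol.

The isopropyl member's reaction energy less the isobutyl member's equals the energy of an exchange on paper, in which the isopropyl member's reaction runs forwards and the isobutyl member's backwards.

The step from electronic energy to free energy changes the reaction energy of the isobutyl member by -14.7 kcal/mol and that of the isopropyl member by -15.4 kcal/mol; the difference was +3.0 kcal/mol and becomes +2.3 kcal/mol: a change of 0.7 kcal/mol.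

For 315 counted pairs from 253 reactions of the class, this change of the kind of energy shifts a reaction energy by 14.8 kcal/mol and the difference within a pair by 0.4 kcal/mol, median sizes; in eight pairs out of ten the difference changes by at most 0.8 kcal/mol; 240 pairs can be ranked in electronic energy, and in free energy the ranking is unchanged in 216, reversed in none and lost, as too close, in 24; the pairs counted for the class include this pair.

On a further pair from this class, the difference in free energy can be put equal to the one in electronic energy, a rule that is off by 0.8 kcal/mol or less eight times out of ten; of the 240 ranked pairs the ranking survives in 216; a difference changes by 0.4 kcal/mol in the median, a reaction energy on its own shifts by 14.8 kcal/mol: at least twice as much; agreement between the two settings is counted; the accuracy of the harmonic treatment is a separate matter.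

Held against that rule, this pair's difference changes by 0.7 kcal/mol, within the rule's 0.8 kcal/mol; in electronic energy as in free energy, the lower reaction energy belongs to the isobutyl member.

How often such an estimate holds was counted on some computed cases of the class; for further cases it may hold less often.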